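`O=[S:1]1(=O)[CH2:3][CH:8]=[CH:10][C:6](c2c(F)c(F)c(F)c(F)c2F)=[CH:5][CH2:7]1`

C3-S1 and C7-S1 are the two bonds that have to break in `O=[S:1]1(=O)[CH2:3][CH:8]=[CH:10][C:6](c2c(F)c(F)c(F)c(F)c2F)=[CH:5][CH2:7]1>>O=[S:1]=O.Fc1c(F)c(F)c(/[C:6](=[CH:10]/[CH:8]=[CH2:3])[CH:5]=[CH2:7])c(F)c1F`. As drawn, from left to right, this step is a cheletropic loss of sulfur dioxide from a 2,7-dihydrothiepine 1,1-dioxide to a hexa-1,3,5-triene whose middle double bond is cis along the chain. The reactant is a seven-membered ring of six carbon atoms and one sulfur atom, running S1, C3, C8, C10, C6, C5, C7 and back to S1. S1 is a sulfone centre: it carries two doubly bonded oxygen atoms, and its two ring neighbours are the methylene carbons C3 and C7. The other neighbour of C3 is C8, and the other neighbour of C7 is C5. The ring holds two carbon-carbon double bonds, C8-C10 and C6-C5, joined through the single bond C10-C6. C8, C10 and C5 each carry one hydrogen atom. C6 carries no hydrogen atom and bears a pentafluorophenyl group, with a fluorine atom on each of the five remaining positions of its benzene ring. With the two carbon-sulfur bonds gone, S1 leaves with both of its oxygen atoms. C3-C8 rises to a double bond, as do C10-C6 and C5-C7, while C8-C10 and C6-C5 each drop to a single bond. C3 and C7 are now the methylene ends of an open six-carbon chain with three double bonds, and C6, bearing the pentafluorophenyl group, is an inner carbon of that chain. On geometries from B3LYP-D3(BJ)/def2-SVP throughout: electronic energies in the gas phase, with barriers from the reactant at its lowest located minimum. From B3LYP-D3(BJ)/def2-SVP to B3LYP-D3(BJ)/def2-TZVP this step's barrier goes from 20.7 kcal/mol to 25.7 kcal/mol: by +5.0 kcal/mol. For that change the class's median is +4.9 kcal/mol over 137 steps computed alike; eight of ten lie between +4.3 kcal/mol and +5.3 kcal/mol; this step lies inside that span. Take the barrier at B3LYP-D3(BJ)/def2-SVP of a next step computed alike and add the median of its class; the barrier at B3LYP-D3(BJ)/def2-TZVP should lie within 0.6 kcal/mol of that: no fewer than eight of ten counted steps lay within the allowance. Before anything is added, this step's two barriers stand 5.0 kcal/mol apart; counting the median in, the sum is 25.6 kcal/mol, the distance 0.1 kcal/mol: within the allowance. The 137 steps counted include this step. B3LYP-D3(BJ)/def2-TZVP puts this step's barrier too low: on the same geometries ωB97M-V/def2-TZVP gives 37.7 kcal/mol.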